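`COC(=O)[C:4]1=[C:8](C(=O)C(F)(F)F)[N:10](C)[C:9](=[O:2])[C:1]1=[O:5]`

The reactant holds a five-membered ring. C9 is a carbonyl carbon bearing O2, and it stands between N10 and C1. C1 is a second carbonyl carbon, bearing O5. N10 carries a methyl group, C8 carries the trifluoroacetyl group and C4 carries the ester group, while a double bond joins C4 and C8. The step as drawn is `COC(=O)[C:4]1=[C:8](C(=O)C(F)(F)F)[N:10](C)[C:9](=[O:2])[C:1]1=[O:5]>>COC(=O)[C:4](/[C:8](C(=O)C(F)(F)F)=[N:10]/C)=[C:1]=[O:5].[C-:9]#[O+:2]`.

The step drawn here, read from left to right, is a loss of carbon monoxide from a pyrrole-2,3-dione to an imidoylketene.

Two bonds break as drawn, N10-C9 and C9-C1, and C9 departs with O2 as carbon monoxide. In the drawn open chain, N10-C8 rises to a double bond, C1-C4 rises to a double bond and C4-C8 drops to a single bond, while in the carbon monoxide C9-O2 rises to a triple bond.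

From these structures the forecaster expected a late transition state with both breaking bonds much stretched. The forecaster expected C9-C1 to lengthen first, as the weakest link between two adjacent carbonyl carbons. The forecaster reasoned that N10-C9 would resist as an amide-type bond. It concluded that the path would run in two stages, with carbon-carbon cleavage and then nitrogen-carbon cleavage. The forecaster thought that the ester and trifluoroacetyl groups would lower the barrier somewhat, yet that losing carbon monoxide would still cost a good deal of energy.

Two conventions apply to all that comes next. Throughout, energies are given in electronic energy at B3LYP-D3(BJ)/def2-SVP in the gas phase, unless something else is named, and a barrier is counted from the minimum at the reactant end of the path. For the bonds, the bond orders are of Wiberg's kind, in the IAO basis.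

The atom to look at is C9, through its bonds to N10 and C1. At 25% of the stretch of the path in which the bonds change the electronic energy at B3LYP-D3(BJ)/def2-SVP in the gas phase is 27.3 kcal/mol above the minimum at the reactant end of the path, with N10-C9 at 1.71 Å (bond order 0.71), C9-C1 at 1.92 Å (0.61).

Where does the transition state lie? The transition state lies at 58% of the stretch of the path in which the bonds change. As to the position of this saddle point, the blind forecast that the transition state would be late holds: judged by how far the bond changes have come at the transition state, 75% on average (under 40% early, over 60% late), the transition state is late; the per cent of the stretch says where it lies on the way, which is another measure.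

How high is the saddle point? The calculation puts it at a barrier of 37.2 kcal/mol in electronic energy above the minimum at the reactant end of the path at ωB97M-V/def2-TZVP//B3LYP-D3(BJ)/def2-SVP in the gas phase. Next comes a barrier of 39.9 kcal/mol in electronic energy above the minimum at the reactant end of the path at B3LYP-D3(BJ)/def2-SVP in the gas phase. The blind forecast of 34.0 kcal/mol for the barrier in electronic energy above the minimum at the reactant end of the path at B3LYP-D3(BJ)/def2-SVP in the gas phase lies 5.9 kcal/mol under the calculated value.

Do N10-C9 and C9-C1 change together or one after the other? N10-C9 is half changed at 35% of the stretch of the path in which the bonds change, and C9-C1 is half changed at 40% of that stretch. The blind forecast that C9-C1 would change before N10-C9 along the path stays open: the calculation does not settle it. For the shape of the path, the forecast that the path would run in two stages does not hold: the path has a single stage.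

The same two bonds at C9 are the ones to read again further along the stretch. At 76% of the stretch of the path in which the bonds change the electronic energy at B3LYP-D3(BJ)/def2-SVP in the gas phase is 38.8 kcal/mol above the minimum at the reactant end of the path, with N10-C9 at 2.32 Å (bond order 0.17), C9-C1 at 2.54 Å (0.10). At 76% of that stretch the path is not yet at its end: the energy there lies 7.1 kcal/mol above the minimum at the product end of the path. The calculation gives a reaction energy of 31.7 kcal/mol in electronic energy between the minima at the two ends of the path at B3LYP-D3(BJ)/def2-SVP in the gas phase. With the geometries unchanged, a better level, ωB97M-V/def2-TZVP, gives this step a reaction energy of +22.6 kcal/mol.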